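Let us put the step on the board: `c1ccc([N+:5](=[CH2:6])[O-:3])cc1.CO[C:8]#[C:1]C>>CO[C:8]1=[C:1](C)[O:3][N:5](c2ccccc2)[CH2:6]1`. On the left we have two partners. In the first, N5 carries a phenyl ring, O3 and the methylene end C6, with a double bond from N5 to C6; the drawing puts a formal positive charge on N5 and a formal negative charge on O3. In the second, a triple bond joins C8 and C1, and the two ends differ: C8 carries a methoxy group, C1 a methyl group. The step drawn here, read from left to right, is a 1,3-dipolar cycloaddition of a nitrone to an alkyne. Two bonds form, C6-C8 and O3-C1. So the methylene end meets the carbon with the methoxy group, and the oxygen meets the carbon with the methyl group. On the right we read a five-membered ring that runs O3, N5, C6, C8, C1 and back to O3. In that ring C6-N5 drops to a single bond, and C8-C1 is drawn double where the left side draws it triple. The formal charges of the left side are gone from the drawing on the right. The phenyl ring stays on N5, the methoxy group on C8 and the methyl group on C1.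

Now we want numbers along the path. For these, the level is B3LYP-D3(BJ)/def2-SVP in the gas phase, the energies are given in electronic energy and a barrier is counted from the complex of the two partners, unless something else is named. In the same way, by bond order is meant the Wiberg bond order in the IAO basis. The path runs in one stage. Where does the transition state lie? The transition state comes at 32% of the stretch of the path in which the bonds change. And how far have the two forming bonds come by bond order? The two forming bonds have made 26% of their change in bond order at the transition state, on average: by that measure (under 40% early, over 60% late) it is early; where it lies on the way, in per cent of the stretch, is another measure. What are the distances at C6-C8 and O3-C1 at that saddle point? 32% into the stretch of the path in which the bonds change, the electronic energy at B3LYP-D3(BJ)/def2-SVP in the gas phase stands at 13.8 kcal/mol above the complex of the two partners; C6-C8 is 2.15 Å long (bond order 0.32), O3-C1 is 2.36 Å long (0.21). How high is the barrier? The calculation gives a 13.8 kcal/mol barrier in electronic energy above the complex of the two partners at B3LYP-D3(BJ)/def2-SVP in the gas phase. Next to it stands a 16.9 kcal/mol barrier in electronic energy above the complex of the two partners at ωB97M-V/def2-TZVP//B3LYP-D3(BJ)/def2-SVP in the gas phase.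

Now we read C6-C8 and O3-C1 again, the two new bonds of the ring. 98% into the stretch of the path in which the bonds change, the electronic energy at B3LYP-D3(BJ)/def2-SVP in the gas phase stands at 36.3 kcal/mol below the complex of the two partners; C6-C8 is 1.53 Å long (bond order 0.96), O3-C1 is 1.50 Å long (0.91). From the point at 98% of that stretch the energy has 12.1 kcal/mol yet to fall to the minimum at the product end of the path. The calculation finds a -48.4 kcal/mol reaction energy in electronic energy between the minima at the two ends of the path at B3LYP-D3(BJ)/def2-SVP in the gas phase.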